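In `COC(OC)[C@H:3]1[C:9](=O)[C:1](C)=[C:2]1C>>COC(OC)/[CH:3]=[C:2](/C)[C:1](C)=[C:9]=O` one bond breaks, C9-C3, the ring bond between the ketone carbon and the saturated ring carbon beside it. C9-C1 rises to a double bond, C2-C3 rises to a double bond, and C1-C2 drops to a single bond. The reactant is a four-membered carbon ring with a ketone and one carbon-carbon double bond in it, and this step opens that ring. C9 carries the ketone oxygen. C1 and C2 each carry one methyl group. C3 carries one hydrogen and a dimethoxymethyl group, a carbon with two methoxy groups on it, and C3 is a stereocentre as drawn. The product is an open-chain ketene. C9 now has two double bonds, one to its oxygen and one to C1. C3 is now an alkene carbon, and in the drawing its dimethoxymethyl group stands on the same side of the new double bond as C1.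

The numbers of 31 reactions of our own computing, each, as drawn, an electrocyclic ring opening of a cyclobutenone to a vinylketene, stand together on a card (a summary in numbers, counted over reactions of one class) of this reaction's class; these reactions all start from a cyclobutenone with one group or two groups at position 4 and a substituted alkyl group at position 3 or 4; where a reaction has more than one path, the card counts the one that forms the new stereogenic double bond in the (Z) form. The setting: electronic energy, ωB97M-V/def2-TZVP//B3LYP-D3(BJ)/def2-SVP, the gas phase; a barrier is measured from the minimum at the reactant end of the path. The card's median barrier is 30.5 kcal/mol, and eight of ten of its barriers lie between 24.9 kcal/mol and 32.5 kcal/mol. Tried on its own members, each left out in turn, the median of the others misses the calculated barrier by 3.1 kcal/mol on the mean; 45% of these estimates lie within two kcal/mol. This reaction's own estimate, made without it, is 29.9 kcal/mol. The calculation on this reaction itself puts the barrier at 32.5 kcal/mol. Of the card's barriers eight in ten fill a range, and this one lies at its upper edge, within 0.1 kcal/mol of that end. At 2.6 kcal/mol too low, the estimate's miss is about as large as the card's mean error of 3.1 kcal/mol. At the saddle point, in eight of ten of the card's reactions C9-C3 measures between 2.09 Å and 2.18 Å; the card's estimate is 2.12 Å, the calculated length 2.18 Å.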